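I begin with what the forecaster could see. It saw the two structures, the bonds that change, the level, the medium and the question. It saw no number of the calculation. So I take the same seat and read the drawing.

Here is the step as drawn: `C[N:7]=[N+:8]=[N-:1].O=[N+]([O-])c1cccc([C:6]#[CH:3])c1>>C[n:7]1[n:8][n:1][cH:3][c:6]1-c1cccc([N+](=O)[O-])c1`. As drawn, from left to right, this step is a 1,3-dipolar cycloaddition of an azide to an alkyne. Partner A is `C[N:7]=[N+:8]=[N-:1]`, which bears N1, N7 and N8, and partner B is `[CH:3]#[C:6]c1cccc([N+](=O)[O-])c1`, which bears C3 and C6.

I go through the atoms one by one. N7 carries the methyl group. N1 is the terminal nitrogen of the chain, and N8 stands in the middle. C3 is the terminal alkyne carbon and carries a hydrogen. C6 carries the aryl ring, and a nitro group stands meta on that ring. Two bonds form: N7-C6 and N1-C3. The drawn product holds a five-membered ring. Its aryl ring and its methyl group sit on adjacent ring atoms.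

Now the forecaster's reasoning, step by step. The forecaster reasoned that the nitro group would pull electron density from the alkyne. It expected the azide to act mostly as the nucleophilic partner through N1, mistaking that atom for the nucleophilic end, which in an azide is the substituted nitrogen, here N7. On that premise, the interaction should be drawn toward the N1 side, and the N1-C3 contact should be the shorter of the two. The forecaster reasoned that the aryl group on C6 and the methyl group on N7 would hold back the N7-C6 contact. It expected that contact to be distinctly longer at the transition state.

Next the height of the barrier. The forecaster reasoned that both reactants would have to bend out of linearity. It expected the meta nitro group to help only mildly. It thought that two substituents on adjacent ring atoms would add a small penalty. From these three points the forecaster judged how high the barrier should be.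

Last the look of the transition state. The forecaster pictured forming bonds that would stay long and an alkyne only partly bent. It pictured an azide that would have lost linearity. The forecaster concluded that the transition state would be central.

I fix those expectations in my mind and open the calculation. I start with the saddle point itself. The optimised structure has a single imaginary frequency of 438i cm-1. The path runs in one stage.

I take the contacts one at a time. The saddle point shows N1-C3 measuring 2.12 Å at the transition state. The forecast of 2.15 Å for N1-C3 proved 0.03 Å too long, which counts as a hit. The other contact appears as N7-C6 measuring 2.23 Å. The forecast of 2.35 Å for N7-C6 proved 0.12 Å too long, which counts as a hit. I follow the path to its end. There the new ring holds N1-C3 measuring 1.36 Å at the product end of the path and N7-C6 measuring 1.37 Å.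

Lengths alone leave me short of a view of the bonding, so I go back to the saddle point and turn to the bonds themselves. The bond orders are of Wiberg's kind, in the IAO basis and the charges are IAO charges, at B3LYP-D3(BJ)/def2-SVP. The new contacts carry N1-C3 with a bond order of 0.33 at the transition state and N7-C6 with a bond order of 0.25. Inside the partners I find N8-N1 with a bond order of 2.11 and C6-C3 with a bond order of 2.49. Now I ask how far each new bond has come. N1-C3 has covered 24% of the way to its product bond order. Likewise, N7-C6 has covered 20% of the way to its product bond order. The two forming bonds have made 22% of their change in bond order on average. At the transition state, N1-C3 and N7-C6 are about equally far along. The structure has a synchronicity of 0.92 at the transition state. On the look of the saddle point: the blind forecast that the transition state would be central does not hold: the transition state is early.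

That leaves the energy, and I want the convention straight before I touch it. Unless the sentence names something else, read every energy as electronic energy at ωB97M-V/def2-TZVP on geometries from B3LYP-D3(BJ)/def2-SVP in the gas phase and every barrier as measured from the separated molecules. I split the climb into its parts. Reaching the saddle shape takes 18.4 kcal/mol of electronic energy to distort partner A into its transition-state shape at B3LYP-D3(BJ)/def2-SVP in the gas phase. The other molecule asks for 8.6 kcal/mol of electronic energy to distort partner B into its transition-state shape at B3LYP-D3(BJ)/def2-SVP in the gas phase. Then the two meet, and the calculation has an electronic interaction energy of -14.0 kcal/mol between the two distorted partners at the transition state at B3LYP-D3(BJ)/def2-SVP in the gas phase. The 18.4 kcal/mol of electronic energy to distort partner A, the 8.6 kcal/mol of electronic energy to distort partner B and the electronic interaction energy of -14.0 kcal/mol between them add up to the barrier of 13.0 kcal/mol in electronic energy above the separated molecules at B3LYP-D3(BJ)/def2-SVP in the gas phase.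

I look across the whole step next. From one side of the arrow to the other, the calculation has a -74.5 kcal/mol reaction energy in electronic energy between the separate, relaxed molecules of the two sides at ωB97M-V/def2-TZVP//B3LYP-D3(BJ)/def2-SVP in the gas phase.

One number remains. The climb itself comes out as an 18.6 kcal/mol barrier in electronic energy above the separated molecules at ωB97M-V/def2-TZVP//B3LYP-D3(BJ)/def2-SVP in the gas phase. The blind forecast of 26.5 kcal/mol for the barrier in electronic energy above the separated molecules at ωB97M-V/def2-TZVP//B3LYP-D3(BJ)/def2-SVP in the gas phase proved 7.9 kcal/mol too high.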